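Which bonds have to be made and broken in `CC(=O)[N-:5][N+:1](C)=[CH2:6].C1CC1[CH:8]=[CH2:3]>>CC(=O)[N:5]1[N:1](C)[CH2:6][C@@H:8](C2CC2)[CH2:3]1`?

The step drawn here, read from left to right, is a 1,3-dipolar cycloaddition of an azomethine imine to an alkene.

Two bonds have to be made: C6-C8 forms and N5-C3 forms, each joining an atom of one molecule to an atom of the other. The other two bonds that change stay in place: C6-N1 drops to a single bond and C8-C3 drops to a single bond. Nothing in the drawing breaks outright.

Take the molecules in turn. The one on the left, `[CH2:6]=[N+:1](C)[N-:5]C(C)=O`, offers a chain of three reacting atoms: N5, N1 and C6. N5 carries the negative formal charge and an acetyl group, attached through its carbonyl carbon. N1 carries the positive formal charge and a methyl group, and a single bond joins it to N5. C6 is a methylene end, held to N1 by the double bond. The partner, `[CH2:3]=[CH:8]C1CC1`, is an alkene with a cyclopropyl group. C8 is its substituted end and bears one hydrogen and the cyclopropyl group. C3 is its methylene end, with two hydrogens.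

The product, `CC(=O)[N:5]1[CH2:3][C@H:8](C2CC2)[CH2:6][N:1]1C`, holds a new five-membered ring made of N5, N1, C6, C8 and C3, and neither nitrogen carries a formal charge now. N5 bears the acetyl group and C3, while N1 bears the methyl group and C6. C8 is a stereocentre, with its hydrogen, the cyclopropyl group, C6 and C3 around it, and the three-membered ring of that group is drawn intact.

The geometries come from B3LYP-D3(BJ)/def2-SVP; the barriers, electronic energies in the gas phase, count from the separated molecules. The transition state computed for this step is the endo one. This step's barrier is 17.3 kcal/mol at B3LYP/def2-SVP and 8.0 kcal/mol at B3LYP-D3(BJ)/def2-SVP: it moves by -9.3 kcal/mol. Its class, 95 steps computed alike, has a median of -9.6 kcal/mol for that change, with eight of ten from -10.3 kcal/mol to -8.2 kcal/mol: this step lies inside that span. What to allow for on a next step of this class computed alike: 1.4 kcal/mol around the barrier at B3LYP/def2-SVP with the class's median added, as in eight of ten or more of these steps. This step's own sum, 7.7 kcal/mol, misses its barrier at B3LYP-D3(BJ)/def2-SVP by 0.3 kcal/mol: within the allowance.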